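A: Take `CC/[C:7](c1ccccc1)=[CH:1]\[C:5]([N:2]1[CH2:3]CC(Cn2c(C)nc3cnccc32)C[CH2:4]1)=[O:6]`, molecule A. From the ethyl end we reach C7, which carries a phenyl ring and a double bond to C1. Then C1-C5 leads to the carbonyl carbon, with O6 on it, and C5-N2 is the moving part.

B: N2 sits in a piperidine ring. The far carbon of that ring holds a methylene link to the nitrogen of a methylated imidazole fused with a pyridine.

A: Now `CC1=C(CCC[C:11](=[O:8])[N:9]2[CH2:10]CC[C@H:13]2[C:12](=O)OC(C)(C)C)C(=O)c2ccccc2C1=O`, molecule B. It opens with a naphthoquinone whose ring alkene carries a methyl group and a chain of methylene groups. The chain ends at the carbonyl carbon C11, which bears O8, and C11-N9 is the moving part. N9 belongs to a pyrrolidine ring, where C13 carries a tertiary butyl ester through C12 and C10 stays a bare methylene.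

B: The step, each time, is a turn around the carbon-nitrogen bond in a tertiary amide. In both, a carbonyl carbon meets a ring nitrogen. At the carbon, C5 bears an alkene carbon and C11 a chain methylene; at the nitrogen, N2 closes a piperidine and N9 a pyrrolidine. The molecules differ in more than the groups beside the axis.

A: Where do the numbers come from?

B: Energies and structures were obtained with the neural network potential OrbMol v2. Begin with the piperidine amide. C3 and C4 of molecule A are alike in the drawing, so any gap between the ends comes from the shape of the rest. The side of O6 of molecule A is held by C3 in the first minimum and by C4 in the second minimum.

A: And the axis itself?

B: C5-N2 of molecule A moves from 1.37 Å through 1.45 Å in the transition state to 1.37 Å. The dihedral angle O6-C5-N2-C3 of molecule A goes from about 0° in the first minimum to -62° at the transition state and to about -165° in the second minimum. At the transition state both groups on N2 of molecule A lean toward O6, one on each face of the carbonyl plane. The sum of the three bond angles at N2 of molecule A reads about 330° in the transition state, against 358° in the first minimum and 359° in the second minimum. C5-O6 of molecule A reads 1.21 Å at the transition state, against 1.22 Å in the first minimum and 1.22 Å in the second minimum.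

A: What about the alkene side?

B: A turn about C1-C5 of molecule A comes with the motion. The twist about C1-C5 (zero when flat) of molecule A goes from about 40° in the first minimum to about 10° in the transition state and to about 45° in the second minimum.

A: And the energy? Gas-phase electronic energy is meant, measured from the first minimum. We find a climb of 13.2 kcal/mol to the saddle point for molecule A. One starting conformer of each molecule was followed. The step of molecule A ends 1.1 kcal/mol above its start. That leaves a barrier of 12.1 kcal/mol for the way back of molecule A.

B: The potential stands in for ωB97M-V in def2-TZVPD. Turn to the pyrrolidine amide. C13 and C10 of molecule B trade places: C13 is on the side of O8 in the first minimum, C10 in the second minimum. C11-N9 of molecule B reads 1.44 Å in the transition state, against 1.35 Å in the first minimum and 1.36 Å in the second minimum. A turn about C13-C12 of molecule B comes with the motion.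

A: Its path reaches a saddle point 19.1 kcal/mol above the start for molecule B. Each molecule has one computed transition state here, and others may exist. The second minimum of molecule B sits 2.4 kcal/mol above the first.

B: Set the barriers together. Molecule B has the higher barrier, 5.9 kcal/mol above that of molecule A.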